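Student: What does swapping fluorine for a trifluoromethyl group on the diene do to the barrier of its cycloaddition with the amide-bearing alkene?

Tutor: Start with the drawings. The diene `[CH2:3]=[CH:5][C:8](=[CH2:9])F` carries a fluorine atom on C8, and the diene `[CH2:3]=[CH:5][C:8](=[CH2:9])C(F)(F)F` carries a trifluoromethyl group on that same atom. The alkene `[CH2:2]=[CH:6]C(=O)NC` is the same in both reactions and bears its amide group on C6. Two new bonds form, C3-C2 at one end of the diene and C9-C6 at the other, and the reacting atoms make a ring of six atoms. Meanwhile C5-C8 rises to a double bond, while C3-C5, C8-C9 and C2-C6 each drop to a single bond. So the varied group sits on an atom that gains no new partner, directly next to C9, the end that bonds to the amide-bearing C6.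

The forecaster reasoned that fluorine would withdraw inductively but give density back through its lone pairs. It expected the fluoro diene to stay a decent partner for an electron-poor alkene. The forecaster thought that the trifluoromethyl group would only pull density out of the diene. That should give a mismatch of two acceptors and slow the cycloaddition. It also expected the group beside C9 to get in the way of the incoming C6. The forecaster concluded that the fluoro member should have the lower barrier and that the mismatch would be the main part of the gap.

The level is ωB97M-V/def2-TZVP//B3LYP-D3(BJ)/def2-SVP in the gas phase and the energies are given in electronic energy, unless something else is named; a barrier is counted from the separated molecules. The blind forecast that the fluoro member would have the lower barrier does not hold: the barrier in electronic energy above the separated molecules at ωB97M-V/def2-TZVP//B3LYP-D3(BJ)/def2-SVP in the gas phase for the trifluoromethyl member, 14.5 kcal/mol, is lower than that for the fluoro member, 18.4 kcal/mol. As for the size of the gap, the blind forecast of 2.5 kcal/mol for the gap by which the fluoro member would lie below the other, both barriers taken in electronic energy above the separated molecules at ωB97M-V/def2-TZVP//B3LYP-D3(BJ)/def2-SVP in the gas phase, came out 6.4 kcal/mol too large. Stepping from the fluoro member to the trifluoromethyl member, the barrier in electronic energy above the separated molecules at ωB97M-V/def2-TZVP//B3LYP-D3(BJ)/def2-SVP in the gas phase of the trifluoromethyl member lies 3.9 kcal/mol below that of the fluoro member. A second pair of barriers stands beside these: the barrier in electronic energy above the separated molecules at B3LYP-D3(BJ)/def2-SVP in the gas phase for the fluoro member, 11.9 kcal/mol, is higher than that for the trifluoromethyl member, 8.1 kcal/mol.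

Now to the transition states. The group stands on C8, beside C9. The bond to ask about next is C9-C6. C9-C6 at the transition state of the fluoro member, 2.42 Å, is longer than that bond at the transition state of the trifluoromethyl member, 2.36 Å. The other forming bond is C3-C2, at the opposite end of the diene. C3-C2 at the transition state of the fluoro member, 2.10 Å, is shorter than that bond at the transition state of the trifluoromethyl member, 2.17 Å.

Bond orders are Wiberg bond orders in the IAO basis, at B3LYP-D3(BJ)/def2-SVP. Next comes how far the two forming bonds have come: the mean share of their change in bond order that the two forming bonds have made at the transition state of the fluoro member, 36%, and that at the transition state of the trifluoromethyl member, 34%, are about the same. The transition state is early in both members. As for how evenly the two bonds form, the synchronicity at the transition state of the trifluoromethyl member, 0.88, is larger than that at the transition state of the fluoro member, 0.81.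

The step closes the six-membered rings `CNC(=O)[C@H]1CCC=C(F)C1` and `CNC(=O)[C@@H]1CCC=C(C(F)(F)F)C1`. For the whole step, the reaction energy in electronic energy between the separate, relaxed molecules of the two sides at ωB97M-V/def2-TZVP//B3LYP-D3(BJ)/def2-SVP in the gas phase for the fluoro member, -47.3 kcal/mol, is higher than that for the trifluoromethyl member, -50.6 kcal/mol.

And the C3-C2 distance at the transition state: does it go along with the barrier in this pair?

In this pair the lower barrier in electronic energy above the separated molecules at ωB97M-V/def2-TZVP//B3LYP-D3(BJ)/def2-SVP in the gas phase goes with the longer C3-C2 distance at the transition state.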